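The reaction as drawn, `CC(C)O[C@H:1]1[CH:5]=[CH:4][O:3]1>>CC(C)O/[CH:1]=[CH:5]/[CH:4]=[O:3]`, carries an isopropoxy group on C1, the one saturated carbon of the reactant's ring, and hydrogen alone on C4 and C5. The step drawn here, read from left to right, is a four-electron ring opening of a 2H-oxete. The reactant is a four-membered ring of one oxygen and three carbons, with one carbon-carbon double bond in the ring and a stereocentre at the saturated carbon. The product is an open-chain unsaturated aldehyde whose carbon-carbon double bond is drawn E, and it has no ring and no stereocentre. The step breaks one bond, O3-C1, and the ring is lost with it. On the product side O3 is the oxygen of the aldehyde group: O3-C4 rises to a double bond. C5-C1 rises to a double bond as well, and this new double bond bears the isopropoxy group at C1. C4-C5, the double bond of the ring, drops to a single bond.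

The geometries, the harmonic frequencies and the energies all come from one level, B3LYP-D3(BJ)/def2-SVP in the gas phase; both reaction energies are differences between the reactant and the product, each at its lowest located minimum, product side less reactant side; throughout this class one molecule becomes another. The correction of this step is -0.2 kcal/mol: its reaction energy is -31.5 kcal/mol in electronic energy and -31.7 kcal/mol with zero-point energy. Zero-point energy is what vibrations hold even at absolute zero; as many molecules leave as entered, and what changes is how stiff the vibrations are. Taking every class together, over 14,077 computed steps in which one molecule becomes another, none larger than 26 non-hydrogen atoms, around a median of 0.0 kcal/mol, four in five of the corrections lie from -0.9 kcal/mol to +1.8 kcal/mol; for any such step of a class not counted here the electronic reaction energy stands as the estimate; margin 1.8 kcal/mol. Counting this class alone, 319 steps give a median correction of -0.5 kcal/mol, four in five between -0.9 kcal/mol and -0.2 kcal/mol; the step told here stands at the upper end of that range. On a further step of the class the estimate of the reaction energy with zero-point energy is its electronic reaction energy less 0.5 kcal/mol, give or take 0.4 kcal/mol, that range's farthest reach from its median; the two margins come from how far the corrections scatter; the error of the level itself is in neither. This step by the coarser rule: -31.5 kcal/mol unchanged, against -31.7 kcal/mol from the calculation, a gap of 0.2 kcal/mol, inside that rule's margin of 1.8 kcal/mol. The class's rule on this step: -31.5 kcal/mol less 0.5 kcal/mol gives -32.0 kcal/mol, 0.3 kcal/mol from the computed -31.7 kcal/mol, inside the class's margin of 0.4 kcal/mol; on this step the rule by the count of molecules is the closer of the two.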